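`C/[CH:8]=[CH:6]\[CH:2]=[CH2:3].CC(=O)OC[CH:7]=[O:4]>>CC(=O)OC[C@@H:7]1[CH2:3][CH:2]=[CH:6][C@H:8](C)[O:4]1`

`C/[CH:8]=[CH:6]\[CH:2]=[CH2:3].c1coc([CH:7]=[O:4])n1>>C[C@H:8]1[CH:6]=[CH:2][CH2:3][C@@H:7](c2ncco2)[O:4]1`

The pair shown is made of two reactions of a single class: each time, from left to right as drawn, a hetero-Diels-Alder reaction of a diene with a heterodienophile.

Both the acetoxymethyl member and the oxazol-2-yl member have the same diene on the left-hand side: a chain of five carbons with double bonds at C3-C2 and C6-C8, where C3 is a terminal methylene and C8 bears a methyl group. Beside it in each case stands an aldehyde, with its carbonyl group at C7-O4. The right-hand side of each reaction is one molecule, a six-membered ring running through O4, C7, C3, C2, C6 and C8 and back to O4. Two new bonds close this ring: C3-C7 and C8-O4. Within the chain and the carbonyl group, C3-C2 drops to a single bond, C6-C8 drops to a single bond, C7-O4 drops to a single bond, and C2-C6 rises to a double bond. The one group that is changed stands directly on C7, an atom whose bonds change. On the left-hand side C7 is the carbonyl carbon; on the right-hand side it is the ring carbon between O4 and C3. In the acetoxymethyl member, a methylene carbon links C7 to the oxygen of the acetate ester, which lies beyond that methylene. In the oxazol-2-yl member, C7 is bonded to the carbon that stands between oxygen and nitrogen in a five-membered ring.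

The four numbers rest on the structures optimised at B3LYP-D3(BJ)/def2-SVP; reaction energies are ranked with their signs, the more negative being the lower, and not ranked at 1.0 kcal/mol or less apart; for both members the reaction energy is taken between the separate, relaxed molecules of the two sides, right-hand side less left-hand side; gas phase and electronic energy are common to the four reaction energies. Taken at B3LYP/def2-SVP, the reaction energy is -23.5 kcal/mol in the acetoxymethyl member's case and -21.1 kcal/mol in the oxazol-2-yl member's, so that the acetoxymethyl member lies 2.4 kcal/mol lower. The reaction energies at B3LYP-D3(BJ)/def2-SVP are -29.5 kcal/mol (the acetoxymethyl member) and -27.1 kcal/mol (the oxazol-2-yl member); the difference comes to 2.4 kcal/mol, and the lower value belongs to the acetoxymethyl member. The difference, the oxazol-2-yl member's reaction energy less the acetoxymethyl member's, is itself a reaction energy: that of a formal exchange, the oxazol-2-yl member's reaction run forwards and the acetoxymethyl member's run backwards. From B3LYP/def2-SVP to B3LYP-D3(BJ)/def2-SVP, -6.0 kcal/mol is the shift of the acetoxymethyl member's reaction energy and -6.0 kcal/mol that of the oxazol-2-yl member's; the difference is +2.4 kcal/mol both times: unchanged to the tenth. For 1,499 counted pairs from 1,358 reactions of the class, by size, reaction energies shift by 6.8 kcal/mol in the median and differences change by 0.4 kcal/mol; eight in ten differences change by no more than 1.3 kcal/mol; a lower member is named at B3LYP/def2-SVP in 1,148 pairs; at B3LYP-D3(BJ)/def2-SVP that member stays lower in 1,013, gives way in 6, and the call is too close in 129; this pair is one of the pairs counted for the class. In the case of one more pair from this class, the difference at B3LYP/def2-SVP is kept as the estimate at B3LYP-D3(BJ)/def2-SVP, with 1.3 kcal/mol either way covering eight cases out of ten; of the 1,148 ranked pairs the ranking survives in 1,013; for a single reaction energy the median shift is 6.8 kcal/mol: at least twice a difference's 0.4 kcal/mol; what is measured is the change of level, not the error of either level. In this pair the difference is the same to the tenth at both settings, within the rule's 1.3 kcal/mol; the ranking is the same both times: the acetoxymethyl member lies lower at B3LYP/def2-SVP and at B3LYP-D3(BJ)/def2-SVP.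

How often such an estimate holds was counted on some computed cases of the class; for further cases it may hold less often.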